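Let us write the whole thing on the board and read it slowly: `CC(C)(OC(F)(F)F)[C:6]#[CH:7].C[S:1][OH:8]>>CC(C)(OC(F)(F)F)[C:6](=[CH2:7])[S@@:1](C)=[O:8]`. C6 is the inner carbon of the triple bond, and it carries a quaternary carbon bearing two methyl groups and a trifluoromethoxy group. C7 is the terminal carbon of that triple bond, and it bears one hydrogen of its own. On the other partner, S1 carries a methyl group and the oxygen O8, and O8 in turn carries H8. On the right we see C6 bonded to S1, the C6-C7 triple bond now a double bond, C7 drawn as a methylene end that now includes H8, and O8 doubly bonded to S1.

As drawn, from left to right, this step is a syn addition of a sulfenic acid to an alkyne over five centres, giving the vinyl sulfoxide.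

So we can count what has to happen. Two bonds form, C7-H8 and C6-S1, and one breaks, O8-H8. These three bonds are what we keep on the board; H8 is the atom that changes partners, from O8 to C7.

Two conventions for what comes next. The bond orders are of Wiberg's kind, in the IAO basis. Unless something else is named, an energy here is an electronic energy at B3LYP-D3(BJ)/def2-SVP in the gas phase and a barrier is counted from the complex of the two partners.

Now we walk along the path from the reactant end. In the calculated path we keep our eyes on H8 with its two partners O8 and C7, and on the pair C6 and S1: 1% of the way along the stretch of the path in which the bonds change, the electronic energy at B3LYP-D3(BJ)/def2-SVP in the gas phase lies 3.8 kcal/mol above the complex of the two partners; C7-H8 measures 1.95 Å (bond order 0.06), C6-S1 measures 2.88 Å (0.07), O8-H8 measures 0.98 Å (0.80).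

Where does the transition state lie on this stretch? The transition state is reached at 58% of the stretch of the path in which the bonds change. And how far have the three bonds come there, judged by bond order? The three forming and breaking bonds have made 37% of their change in bond order at the transition state, on average: by that measure (under 40% early, over 60% late) it is early; where it lies on the way, in per cent of the stretch, is another measure. How high is the saddle point? The calculation gives a barrier that comes to 11.4 kcal/mol above the complex of the two partners, in electronic energy at B3LYP-D3(BJ)/def2-SVP in the gas phase. Beside that stands a barrier that comes to 15.1 kcal/mol above the complex of the two partners, in electronic energy at ωB97M-V/def2-TZVP//B3LYP-D3(BJ)/def2-SVP in the gas phase.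

As for the profile, the path has a single stage.

Then the bonds at H8. Do O8-H8 and C7-H8 change together, or one after the other? Along the path O8-H8 and C7-H8 change together. And at the transition state, which has come further, C6-S1 or C7-H8? C6-S1 is further along than C7-H8 at the transition state.

Then we look again at H8 and at the pair C6 and S1, past the saddle point: 97% of the way along the stretch of the path in which the bonds change, the electronic energy at B3LYP-D3(BJ)/def2-SVP in the gas phase lies 13.3 kcal/mol below the complex of the two partners; C7-H8 measures 1.10 Å (bond order 0.88), C6-S1 measures 2.03 Å (0.75), O8-H8 measures 1.92 Å (0.06). The path goes on beyond the point at 97% of that stretch: the energy there is still 6.5 kcal/mol above the minimum at the product end of the path. For the whole step, the calculation finds a reaction energy that comes to -19.8 kcal/mol between the minima at the two ends of the path, in electronic energy at B3LYP-D3(BJ)/def2-SVP in the gas phase.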